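A: Seen cold, the step looks like this: `[O-:10][C@]([NH2+:4]CCC)([C@@H]1[C@H](O)CCN1S(=O)(Nc1c(C)c(Cl)c(C#N)cc1)=O)OCC(F)(F)F.c1[nH:8][c:1](=[O:2])ccc1>>c1(ccc(NS(N2CC[C@@H](O)[C@H]2[C@]([OH:10])([NH:4]CCC)OCC(F)(F)F)(=O)=O)c(C)c1Cl)C#N.[OH:2][c:1]1[n:8]cccc1`. The forecaster thought at once that the separated charges in the substrate would be very costly in the gas phase.

B: Where do those charges stand in the drawing?

A: N4 carries the positive charge and O10 the negative one, and both atoms are bonded to the same carbon. The pyridone lies beside them with H8 on its ring nitrogen N8.

B: And what changes between the two sides of the arrow?

A: Two bonds form, O10-H8 and H4-O2, and two break, N4-H4 and N8-H8. In the products O10 carries the former H8 and O2 carries the former H4.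

B: Give it its name.

A: The change drawn is a proton relay through 2-pyridone that turns a zwitterionic tetrahedral adduct into the neutral form.

B: What would the forecaster make of the pyridone?

A: The forecaster pictured it as a shuttle in one cyclic arrangement. The forecaster reasoned that the alkoxide would be far more basic than the pyridone is acidic. Very little should then oppose the transfer.

B: What about the two protons? Would they move as equals?

A: H8 was expected to move first because the alkoxide should pull hardest. The forecaster expected O10-H8 to be only slightly longer than a normal hydroxyl bond at the saddle point. N4-H4 should be clearly stretched there but not fully broken, since a proton going to a fairly basic oxygen would need only moderate extension.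

B: Good. Now the calculation. What is its setting?

A: Gas-phase free energy (low modes after Grimme, at 298 K and 1 atm) is meant, counted from the minimum on the reactant side; at the reactant end the molecules form a single complex. A neural network potential named OrbMol v2 provided both geometries and energies.

B: How high is the step?

A: The calculation returns a barrier that comes to 7.1 kcal/mol. The blind guess of 3.0 kcal/mol for the barrier turned out 4.1 kcal/mol too low. The start is one located arrangement of the partners, in one conformer, which need not be the lowest.

B: And the energy balance of the step?

A: Next comes a reaction energy of 2.2 kcal/mol between the path's two minima, where the products lie together as one complex.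

B: Then the saddle point itself. How far has each bond come?

A: GFN2-xTB gave the bond orders, of Wiberg's kind. The pyridone part of the saddle point has a bond order of 0.65 for N8-H8 at the transition state and a bond order of 0.48 for H4-O2, beside a bond order of 1.31 for O2-C1. The substrate part has a bond order of 0.39 for N4-H4 and a bond order of 0.23 for O10-H8.

B: Now the lengths, beginning with the pyridone.

A: Its ring nitrogen gives N8-H8 at 1.03 Å in the path's first minimum and N8-H8 measuring 1.12 Å at the transition state. Its oxygen gives an H4-O2 separation of 1.18 Å at the saddle point and H4-O2 measuring 0.99 Å at the product end of the path.

B: What does the ammonium nitrogen give?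

A: The pair there is N4-H4 measuring 1.06 Å at the reactant end and N4-H4 measuring 1.32 Å at the saddle point. The forecast of 1.22 Å for N4-H4 lay 0.10 Å too short. N4-H4 in the transition structure, 1.32 Å, is longer than N8-H8, 1.12 Å.

B: That leaves O10. What do you have for it?

A: The product has O10-H8 at 1.00 Å at the path's end. H4-O2 in the transition state, 1.18 Å, is shorter than O10-H8, 1.41 Å. H4 is further along, so the guess that H8 would move first did not hold. The blind guess of 1.08 Å for O10-H8 in the transition structure was 0.33 Å too short. The potential was built to copy ωB97M-V with def2-TZVPD. To agree with DFT on steps of this kind, the energy of the saddle point was lowered by three tenths of a kcal/mol. A hydrogen bond that is not drawn joins a hydroxyl hydrogen of the substrate to O10 at the start.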